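A: Start at the methyl group on the left of this drawing: `C[C@H](N/[N:8]=[C:7](\S)[N:3]1[CH2:4][CH2:6][CH:1]([c:2]2ccccc2)[CH2:9][CH2:5]1)c1ccccn1`

A: That methyl sits on a stereocentre. The same carbon also carries a hydrogen, a pyridine ring joined through the carbon beside its ring nitrogen, and a nitrogen bearing hydrogen.

B: Walk on from that nitrogen. It is bonded to N8, and N8 carries a double bond to C7. C7 holds a sulfur with its hydrogen, and it also holds N3.

A: N3 is where the saturated ring begins. From it, the chain C4-C6 runs along one edge and the chain C5-C9 along the other, and both chains meet at C1.

B: C1 carries the phenyl ring through C2, and C7 with its whole chain hangs on N3 at the opposite end of the ring. How were these geometries obtained?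

A: The energies and structures rest on a neural network potential named OrbMol v2.

B: Then what moves here, with both of those groups riding along?

A: The step is a piperidine ring leaving its chair.

B: Where does the phenyl group stand at the outset?

A: C2 on C1 is equatorial in the starting chair.

B: What shape does the ring take along the path, and how deep does its puckering go?

A: The two minima are a chair and a twist-boat. The ring's puckering amplitude moves from 0.56 Å through 0.62 Å in the transition structure to 0.76 Å.

B: Does N3 stay pyramidal throughout?

A: In the chair the total of the bond angles around N3 is about 350°, at the transition state 359°, in the twist-boat about 355°.

B: And does the bond from N3 to C7 turn as well?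

A: At the transition state the twist about C7-N3 (zero when flat) comes to about 5°.

B: What was that model trained to reproduce?

A: The potential imitates ωB97M-V with def2-TZVPD.

B: What does the climb cost, and on what scale?

A: The scale is gas-phase electronic energy, from the starting minimum.

A: The path crosses a barrier of 6.7 kcal/mol.

A: The path started from a single initial conformer.

B: Where does the path end up in energy, and what holds the ring there?

A: The second minimum sits 4.2 kcal/mol above the first. That minimum sits behind a return barrier of 2.5 kcal/mol.

B: Does this path cover every exit from the ring?

A: Other ways out of this chair, and the other chair, were not computed.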